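Which bonds, named by their atom labels, have to be made and broken in `C[C:2](C/[N:1]=[CH:7]\N)=[C:5]=O>>C[C:2]12C[N:1]1[CH:7](N)[C:5]2=O`? Sorted by what happens to the bonds, this step stands with steps that start from one molecule, from a public data set, recomputed alike, in which likewise a carbon-carbon bond forms, a carbon-nitrogen bond forms, a carbon-carbon double bond becomes a single bond and a carbon-nitrogen double bond becomes a single bond. Membership goes by the changing bonds and by which of them share an atom, not by what else the molecule bears; the largest member has 9 non-hydrogen atoms.

Take the bonds in turn. C7-C5 forms and C2-N1 forms, and both partners in each pair belong to the one molecule you start from. C2-C5 drops to a single bond, and C7-N1 drops to a single bond. No bond breaks outright.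

What do you start from? The reactant is an open chain. C2 bears a methyl group and a methylene group, and its double bond runs to C5, which carries the oxygen: this end is a ketene. The methylene group links C2 to N1, and N1 is doubly bonded to C7, which bears an amino group and one hydrogen.

And what do you end with? The product is a fused bicycle: a four-membered ring of C2, N1, C7 and C5, and a three-membered ring of C2, N1 and the methylene carbon, the two rings sharing C2-N1. C5 is now a ketone carbon bonded to C2 and C7, C7 now holds N1, C5, the amino group and its hydrogen, and N1 bears three single bonds to carbon.

Electronic energies in the gas phase, barriers from the minimum at the reactant end of the path; both levels on geometries from B3LYP-D3(BJ)/def2-SVP. This step's barrier is 48.5 kcal/mol at B3LYP-D3(BJ)/def2-SVP and 50.4 kcal/mol at ωB97M-V/def2-TZVP: it moves by +1.9 kcal/mol. Eight of ten of the 91 steps of its class computed alike show a move between -6.6 kcal/mol and +1.3 kcal/mol, with a median of -2.8 kcal/mol: this step lies over the upper end of that span. Here the allowance outweighs the class's median move, -2.8 kcal/mol; for a next step computed alike expect the barrier at ωB97M-V/def2-TZVP within 4.1 kcal/mol of its barrier at B3LYP-D3(BJ)/def2-SVP plus the class's median: eight of ten or more of the counted steps lay inside. Left as it stands, this step's 48.5 kcal/mol at B3LYP-D3(BJ)/def2-SVP lies 1.9 kcal/mol from its barrier at ωB97M-V/def2-TZVP; adding the median gives 45.7 kcal/mol and leaves 4.7 kcal/mol: outside the allowance; here the barrier at B3LYP-D3(BJ)/def2-SVP taken as it is lies nearer than the sum. This step is itself among the 91 steps counted.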